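What could the forecaster see, and what could it not? It had the drawn structures and the bonds that change, and it had no number of the calculation. The step as drawn is `Cc1oc(-c2ccccc2)nc1C[N@@H+:1](Cc1ccc(OC(C)(C)C(=O)O)cc1)[C@@:11](Oc1ccccc1)(OC(C)(C)C)[O-:5].[nH:3]1cccc[c:10]1=[O:6]>>C(O[C@:11]([OH:5])(Oc1ccccc1)[N:1](Cc1nc(oc1C)-c1ccccc1)Cc1ccc(cc1)OC(C(=O)O)(C)C)(C)(C)C.c1[n:3][c:10]([OH:6])ccc1`. The change drawn is a proton relay through 2-pyridone that turns a zwitterionic tetrahedral adduct into the neutral form.

Start with what the drawing alone gives. On the left, N1 carries H1 and a formal positive charge, and O5 on C11 carries a formal negative charge. The pyridone holds H3 on N3, and O6 stands on C10. On the right, the former H3 sits on O5 and the former H1 sits on O6. Two bonds form, O5-H3 and H1-O6, and two break, N1-H1 and N3-H3. None of this says what the step costs, or what the structure at the transition state looks like. Three things have to be known: the height of the barrier, the length of O5-H3 at the saddle, and the length of N1-H1 there.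

The forecaster reasoned that an alkoxide beside an ammonium centre would be very high in energy in the gas phase. It argued that neutralisation should be strongly downhill, even after paying for what it mistook for the less favourable pyridone tautomer, the hydroxy form, which in the gas phase is in fact slightly the more stable. The forecaster reasoned that such a step should have a barrier to match. It also thought that the free energy correction might shrink that barrier further. On the lengths, the forecaster judged that the alkoxide should be far more basic than the deprotonated pyridone. H3 should therefore run ahead and lie largely on O5 in the transition state, with anionic character growing on the pyridone. The forecaster thought that this character should then pull H1 from N1. It pictured N1-H1 as stretched, with H1 short of a complete transfer at the transition state.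

What stands behind the numbers that can test this? The neural network potential OrbMol v2 supplied the structures and energies. In what comes next, energies are gas-phase free energy (298 K, 1 atm, low modes after Grimme), counted from the minimum at the start of the path; at the reactant end the molecules form one complex.

How high is the step, then? The calculation gives a barrier of 4.7 kcal/mol. The blind guess of 3.0 kcal/mol for the barrier was 1.7 kcal/mol too low. And what is the balance between the two sides? It comes out as a 2.0 kcal/mol reaction energy from the first minimum to the last, where the products lie together as one complex. At this level and between these minima the step is slightly uphill, so the guess that it would be strongly downhill did not hold. Only one starting conformer and arrangement of the partners was followed.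

Now the geometry, beginning with the proton on the pyridone nitrogen. The computed saddle point shows an O5-H3 length of 1.05 Å at the saddle point. On this length, the forecast of 1.12 Å for O5-H3 proved 0.07 Å too long. How do the two bonds to oxygen compare in that structure? O5-H3 at the transition state, 1.05 Å, is shorter than H1-O6, 1.33 Å. For comparison, the calculation returns O5-H3 of length 1.00 Å at the end of the path and H1-O6 measuring 0.99 Å in the path's last minimum.

A length alone does not say how much bond is present, so bond orders are needed as well. Here bond orders are Wiberg values, from GFN2-xTB. The two bonds that form carry a bond order of 0.67 for O5-H3 in the transition structure and a bond order of 0.32 for H1-O6. The two bonds that break carry a bond order of 0.56 for N1-H1 and a bond order of 0.18 for N3-H3. The computed values also include a bond order of 1.07 for C11-O5 and a bond order of 1.33 for O6-C10.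

What of the lengths on the nitrogen side? The pyridone nitrogen comes first, with an N3-H3 distance of 1.04 Å at the reactant end of the path and N3-H3 measuring 1.54 Å at the saddle point. That leaves the ammonium nitrogen and its proton. In the computed structures there is N1-H1 measuring 1.04 Å at the reactant end and N1-H1 measuring 1.19 Å in the transition state. The guess of 1.20 Å for N1-H1 proved 0.01 Å too long. The potential stands in for ωB97M-V/def2-TZVPD. The energy of the saddle point was lowered by three tenths of a kcal/mol, to agree with DFT on steps of this kind.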